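The bonds to be made in `[CH:2]#[N+:3][NH-:9].C1C[C:8](=[O:6])C1>>C1C[C:8]2(C1)[NH:9][N:3]=[CH:2][O:6]2` are C2-O6 and N9-C8; in the same step C2-N3 drops to a double bond and O6-C8 drops to a single bond.

The step drawn here, read from left to right, is a 1,3-dipolar cycloaddition of a nitrile imine to a carbonyl group.

The nitrile imine, `[CH:2]#[N+:3][NH-:9]`, is a chain of three heavy atoms: C2, N3 and N9. C2 carries one hydrogen and is joined to N3 by a triple bond as drawn. N3 bears the formal positive charge and carries no hydrogen. N9 bears the formal negative charge, carries one hydrogen and is joined to N3 by a single bond. The two ends of the chain, C2 and N9, therefore bear hydrogen and nothing else: this is the bare parent, with no carbon group on either end.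

The ketone, `C1C[C:8](=[O:6])C1`, is cyclobutanone, a ring of four carbon atoms. C8 is the ring member that carries the carbonyl oxygen O6, and it bears no hydrogen. Its two neighbours in the ring are methylene groups, one on each side, and a third methylene group closes the ring opposite C8. O6 is bonded to C8 alone.

The reaction as drawn pairs the ends in one particular way: the carbon end of the chain, C2, meets the oxygen O6, and the nitrogen end, N9, meets the carbonyl carbon C8. In the product, `C1C[C:8]2(C1)[NH:9][N:3]=[CH:2][O:6]2`, a new ring runs from C2 through N3, N9, C8 and O6 back to C2. C2 keeps its hydrogen and now has a double bond to N3 and a single bond to O6. N9 keeps its hydrogen and is bonded to N3 and C8. The bond N3-N9 is drawn single on both sides of the arrow, and the formal charges of the chain are gone from the product. C8 now carries O6, N9 and its two methylene neighbours, so it is the one atom shared by the new ring and the four-carbon ring, which comes through the step intact.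

At the saddle point the reacting atoms form a ring of five atoms. How far along the path do the two forming bonds stand there?

A bond's progress is the share made of its change in Wiberg bond order from end to end of the path; the energies, electronic, in the gas phase, at B3LYP-D3(BJ)/def2-SVP, count from the complex of the two partners. This step's barrier is 15.3 kcal/mol and its reaction energy -40.6 kcal/mol. The saddle point has C2-O6 at 2.04 Å (bond order 0.28) and N9-C8 at 2.16 Å (bond order 0.31). The 54 steps of its class, computed alike, have a median of 26% for how far the two forming bonds have come at the saddle point, and eight of ten lie between 25% and 29%; here it is 29% on the mean: this step lies at the upper edge of that span, within a point of its end. Of these steps the half with a reaction energy of -42.9 kcal/mol or under has its saddle points at a median of 26%, the other half at 27%: within a point of each other: in this class the two halves do not part; this step is of the less downhill half. Three classes computed alike, in the order of their median reaction energies, each with that median and with the median of how far the bonds have come at its saddle points: this step's class, 54 steps: -42.9 kcal/mol, 26%; a 1,3-dipolar cycloaddition of an azide to an alkene, 470 steps: -20.4 kcal/mol, 35%; a [2+2] cycloreversion of a cyclobutanone to a ketene and an alkene, 35 steps: +22.7 kcal/mol, 52%. Within 3 points of the median of this step's class: there lie eight of ten or more of its steps, and so much a next step of the class has to allow for.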